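`CC[N+:2](=[CH2:3])[O-:9].FC(F)(F)[C:6]#[CH:1]>>CC[N:2]1[CH2:3][CH:1]=[C:6](C(F)(F)F)[O:9]1`

`c1ccc([N+:2](=[CH2:3])[O-:9])cc1.FC(F)(F)[C:6]#[CH:1]>>FC(F)(F)[C:6]1=[CH:1][CH2:3][N:2](c2ccccc2)[O:9]1`

The pair shown is made of two reactions of a single class: from left to right as drawn, a 1,3-dipolar cycloaddition of a nitrone to an alkyne each time.

The single change between the two reactions as drawn is the group on N2: the ethyl member carries an ethyl group there, the phenyl member a phenyl group. Each left-hand side holds two molecules. One is the nitrone, in which N2 carries a formal positive charge and is double-bonded to the methylene carbon C3 and single-bonded to O9, which carries a formal negative charge. The other is the alkyne, the partner in both members, whose triple bond joins C1, which bears a hydrogen, to C6, which bears a trifluoromethyl group. Each right-hand side holds one uncharged molecule, with a ring of five atoms in the sequence N2, C3, C1, C6, O9. In both members the right-hand side has two bonds that the left-hand side lacks: C3-C1 and O9-C6. No link between two atoms is gone. C3-N2 drops to a single bond, and C1-C6, triple on the left, is double on the right. On each side the changed group is bonded directly to N2, and N2 is itself an atom whose bonds change, as one end of C3-N2.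

Either member's reaction energy is a difference between the separate, relaxed molecules of the two sides: right-hand side less left-hand side; only the kind of energy changes; level and medium stay B3LYP-D3(BJ)/def2-SVP and the gas phase; the same structures, optimised at B3LYP-D3(BJ)/def2-SVP, are used for both kinds of energy, and the harmonic frequencies come from that level; lower means further towards the negative; at 1.0 kcal/mol or less apart, two reaction energies are too close to call; the conditions behind a free energy are an ideal gas at 1 atm for each molecule, and 298.15 K; a product that is one molecule has less free motion than the two reactants had, and only the free energy counts that loss of entropy.

Taken in electronic energy, the reaction energy is -54.2 kcal/mol in the ethyl member's case and -58.4 kcal/mol in the phenyl member's, so that the phenyl member lies 4.2 kcal/mol lower.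

In free energy, -37.6 kcal/mol is computed as the reaction energy of the ethyl member, -42.0 kcal/mol as that of the phenyl member, so that the phenyl member lies 4.4 kcal/mol lower.

The difference, the phenyl member's reaction energy less the ethyl member's, is what a formal exchange would cost or give: the phenyl member's reaction forwards together with the ethyl member's backwards.

The shifts from electronic energy to free energy are +16.6 kcal/mol (the ethyl member) and +16.4 kcal/mol (the phenyl member); that takes the difference from -4.2 kcal/mol to -4.4 kcal/mol: a change of 0.2 kcal/mol.

For 299 pairs from 305 reactions of the class, signs aside, the median is 16.8 kcal/mol for a reaction energy's shift and 0.5 kcal/mol for a difference's change, and 1.1 kcal/mol bounds the change in eight pairs out of ten; a lower member is named in electronic energy in 191 pairs; in free energy that member stays lower in 175, gives way in none, and the call is too close in 16; this pair was itself counted.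

Looking ahead to the next pair of this class, estimate the difference in free energy by the one in electronic energy; eight times out of ten the two lie within 1.1 kcal/mol; the ranking is kept in 175 of 191 ranked pairs; one reaction energy alone shifts by 16.8 kcal/mol in the median, at least double the 0.5 kcal/mol of a difference; agreement between the two settings is counted; the accuracy of the harmonic treatment is a separate matter.

The rule, applied to this pair, misses by 0.2 kcal/mol, within the 1.1 kcal/mol allowed; the ranking is the same both times: the phenyl member lies lower in electronic energy and in free energy.

How often such an estimate holds was counted on some computed cases of the class; for further cases it may hold less often.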